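Bonds first, with the step in view: `[CuH:1]<-1<-2(<-[P](C)(CC[P]2(C)C)C)<-[CH2:3]=[CH:2]1CCCOc1cnc2cc(C)c(cc2n1)C>>[Cu:1]<-1([CH2:3][CH2:2]CCCOc2nc3c(cc(C)c(C)c3)nc2)<-[P](CC[P]1(C)C)(C)C`. In the drawing C2-H1 forms, and Cu1-H1 and Cu1-C2 break. What happens here is the shift of a hydride from copper to the inner carbon of a bound alkene. An arrow marks a ligand atom that lends electrons to the metal, and neighbouring carbons with arrows are held side-on as one unit. Reading the start, Cu1 carries H1 and the side-on alkene C2-C3, whose C3 is a terminal methylene and whose C2 bears a chain ending in an ether to a fused aromatic ring system with ring nitrogens and methyl groups. The ligands of Cu1 at the start include bis(dimethylphosphino)ethane, chelating through both phosphorus atoms. The atoms to watch are H1, Cu1, C2 and C3, while the chain and its ring system are spectators in the drawing, with every bond of theirs unchanged. After the step, Cu1 holds C3 as an alkyl carbon and the former H1 sits on C2. Structures and energies stem from OrbMol v2 (a neural network potential); the potential was trained to reproduce ωB97M-V/def2-TZVPD, and a small network, taught at that level on copper hydride insertions that leave copper on the inner carbon and on like steps at other metals, but on none that leave copper on the end carbon, corrected both geometries and energies. Which way round does the alkene take the hydride? The direction of addition was set by the drawing and not chosen by the calculation, and the direction with Cu1 on C2 is not covered here. Does H1 go for this alkene ahead of everything else in the molecule? Whether the hydride would take another group of the molecule first was not examined. Which spin state are we on? The complex was treated as a singlet throughout. Does the rest of the cycle enter here? Only this step of the cycle was computed. Now the shape at the three points, starting with the bonds at copper. Cu1-H1 is 1.59 Å before the step and 1.61 Å at the saddle. Before the step Cu1-C2 is 2.15 Å, at the saddle point 2.10 Å. Then the alkene and the new bond. C2-C3 is 1.36 Å before the step and 1.42 Å at the transition state. C2-H1 stands at 1.65 Å in the transition state. No bond lengths are given for the end, as too few were checked. On to the energies, the last thing in these notes. The scale is gas-phase electronic energy, from the first minimum. The step costs a barrier of 12.0 kcal/mol. The barrier is that of a single initial conformer. The second minimum sits 13.8 kcal/mol below the first. That second minimum faces a barrier that comes to 25.8 kcal/mol for the way back. Zero-point energy is not part of the electronic energies, while a hydrogen moves in this step.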